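`O[C@H]1[C@@H]2[N:4]3[C@H:3]1[CH2:7][C@H:1]23`

The carbon next to C3 bears a hydroxyl group in the reaction as drawn: `O[C@H]1[C@@H]2[N:4]3[C@H:3]1[CH2:7][C@H:1]23>>O[C@H]1[C@@H]([CH:1]=[CH2:7])[N:4]=[CH:3]1`. In this step a carbon-carbon bond breaks, a carbon-nitrogen bond breaks, a carbon-carbon single bond becomes a double bond and a carbon-nitrogen single bond becomes a double bond; the steps of its class, steps that start from one molecule, taken from two public data sets and computed anew, all share this pattern of bonds between the same elements. In the steps of one class the same bonds change and the same ones share an atom; the members have at most 9 non-hydrogen atoms. The reactant is a saturated amine with three rings, built from five ring carbons and one nitrogen. N4 carries no hydrogen: its three bonds run to C1, to C3 and to an unlabelled methine carbon. That methine carbon is also bonded to C1, so N4, C1 and the methine carbon make up a three-membered ring. Its remaining ring neighbour is the hydroxyl-bearing carbon, which is bonded to C3, so a four-membered ring runs through these two carbons, C3 and N4. C7 is a methylene group that bridges C1 and C3, and C1 and C3 each bear one hydrogen. Two bonds break, C7-C3 and C1-N4, and no bond forms between atoms that were unbonded. C1-C7 rises to a double bond, and C3-N4 rises to a double bond. At the saddle point C1, C7, C3 and N4 form a ring of four atoms. New in the product `[CH2:7]=[CH:1][C@H]1[N:4]=[CH:3][C@H]1O` are a vinyl group, in which C1 bears one hydrogen and C7 two, on the methine carbon, and an imine unit in the four-membered ring, in which C3 bears one hydrogen and N4 none. B3LYP-D3(BJ)/def2-SVP for energies, geometries and harmonic frequencies alike, an ideal gas at 298.15 K and 1 atm; in this class one molecule passes through the saddle point, and barriers count from the minimum at the reactant end of the path. A free energy of activation holds more than the electronic barrier: the changes in zero-point energy and thermal enthalpy, and the entropy change times minus the temperature. This step's barrier: 51.1 kcal/mol in electronic energy, 48.4 kcal/mol in free energy; the correction is -2.7 kcal/mol. The entropy term alone comes to -0.3 kcal/mol: a single molecule keeps its translation and nearly all its rotation on the way to the saddle point. 77 steps of the class are counted: their median correction is -3.5 kcal/mol, and four of five run from -4.7 kcal/mol to -2.2 kcal/mol; this step's correction lies inside that range. A margin of 1.3 kcal/mol around the electronic barrier less 3.5 kcal/mol took in at least four in five of these steps: keep it for a further step. Here: 47.6 kcal/mol with the median correction, 48.4 kcal/mol by the calculation: 0.8 kcal/mol apart, inside the margin.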